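`C[C:7]#[N+:9][S-:8].CCO[CH:3]=[C:1](C)C`

What does exchanging the methyl group on C7 for a difluoromethyl group do to the barrier and the transition state of this ring closure, `C[C:7]#[N+:9][S-:8].CCO[CH:3]=[C:1](C)C>>CCO[C@@H:3]1[C:7](C)=[N:9][S:8][C:1]1(C)C`?

Both reactions use the same second reactant, `CCO[CH:3]=[C:1](C)C`, with an ethoxy group on C3 and two methyl groups on C1. In both, the three-atom chain C7, N9, S8 adds across C3-C1. C7-C3 forms, S8-C1 forms, C7-N9 drops to a double bond, and C3-C1 drops to a single bond. The chain closes into a ring through these two new bonds.

One thing differs: the first reactant is `C[C:7]#[N+:9][S-:8]` in the methyl member and `FC(F)[C:7]#[N+:9][S-:8]` in the difluoromethyl member. Two fluorine atoms take the place of two hydrogens of the methyl group, and the rest of the molecules is identical. The varied group stands directly on C7, an atom that gains a bond, and the fluorines sit one atom away from it.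

That leaves three questions. How high is each barrier? Where does each reaction end? What differs between the two transition states?

For the energies, what follows is electronic energy at ωB97M-V/def2-TZVP on geometries from B3LYP-D3(BJ)/def2-SVP in the gas phase wherever nothing else is named, with each barrier counted from the separated molecules. In the calculation, going from the difluoromethyl member to the methyl member raises the barrier in electronic energy above the separated molecules at ωB97M-V/def2-TZVP//B3LYP-D3(BJ)/def2-SVP in the gas phase by 5.1 kcal/mol, from 9.6 kcal/mol to 14.7 kcal/mol. For a second look at the same two barriers, the barrier in electronic energy above the separated molecules at B3LYP-D3(BJ)/def2-SVP in the gas phase for the methyl member, 9.8 kcal/mol, is higher than that for the difluoromethyl member, 2.9 kcal/mol.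

Where do the two reactions end? Here the reaction energy in electronic energy between the separate, relaxed molecules of the two sides at ωB97M-V/def2-TZVP//B3LYP-D3(BJ)/def2-SVP in the gas phase for the methyl member, -47.2 kcal/mol, is higher than that for the difluoromethyl member, -56.7 kcal/mol.

Now the transition states. By bond order is meant the Wiberg bond order in the IAO basis, by charge the IAO charge, at B3LYP-D3(BJ)/def2-SVP. Looking at the two saddle points, the transition state is early in both members.

The group stands on C7, and the natural bond to ask about is the one that C7 makes, C7-C3. The computed structures give this result: the two members are about the same in the share of its change in bond order that C7-C3 has made and the charge on C1, all at the transition state.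

How far has the other new bond come? S8-C1 has made 26% of its change in bond order at the transition state of the methyl member, and S8-C1 has made 21% of its change in bond order at the transition state of the difluoromethyl member.

What charges sit on the atoms of the new bonds? At the atom that bears the group, the charge on C7 at the transition state of the difluoromethyl member, 0.03 e, is more negative than that at the transition state of the methyl member, 0.13 e. At its bonding partner, the charge on C3 at the transition state of the difluoromethyl member, 0.03 e, is more positive than that at the transition state of the methyl member, 0.00 e.

There remains S8, the atom at the other end of the chain. Here the charge on S8 at the transition state of the difluoromethyl member, 0.00 e, is more positive than that at the transition state of the methyl member, -0.04 e.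

Does the charge on S8 at the transition state go along with the barrier here?

In this pair the lower barrier in electronic energy above the separated molecules at ωB97M-V/def2-TZVP//B3LYP-D3(BJ)/def2-SVP in the gas phase goes with the more positive charge on S8 at the transition state.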